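Which number do I give when someone asks for the barrier of this step?

The bonds to make and break come straight from the drawing, `C[N+:1]([B-:3](F)(F)[CH2:7][C:8](c1ccccc1Cl)=[CH2:5])=[CH2:2]>>C[N:1]([B:3](F)F)[CH2:2][CH2:5][C:8](c1ccccc1Cl)=[CH2:7]`: C5-C2 forms and C7-B3 breaks. In the same step C5-C8 drops to a single bond, C8-C7 rises to a double bond and N1-C2 drops to a single bond. C8 carries the chlorophenyl group throughout, and B3 keeps its two fluorines. The step drawn here, read from left to right, is a transfer of the allyl group from boron to the imine carbon within the adduct of an allylborane with an imine, over a ring of six, giving an aminoborane. At the saddle point the six atoms of that ring lie roughly as in the boat form of cyclohexane.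

Now your question, which comes apart into three smaller ones. How high does that saddle point stand above the reactant? Does the answer move with the kind of energy? Does it move with the level of theory?

We need a convention to begin with. Unless something else is named, an energy here is an electronic energy at ωB97M-V/def2-TZVP on geometries from B3LYP-D3(BJ)/def2-SVP in the gas phase and a barrier is counted from the reactant at its lowest located minimum. Starting from the bare electronic energy, the step shows a 19.6 kcal/mol barrier at ωB97M-V/def2-TZVP//B3LYP-D3(BJ)/def2-SVP in the gas phase, in electronic energy, above the reactant at its lowest located minimum.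

Now walk along the kinds of energy, one at a time. Zero-point energy enters next, and the calculation has a 19.7 kcal/mol barrier at ωB97M-V/def2-TZVP//B3LYP-D3(BJ)/def2-SVP in the gas phase, in electronic energy with zero-point energy, above the reactant at its lowest located minimum. Enthalpy comes with a 19.0 kcal/mol barrier at ωB97M-V/def2-TZVP//B3LYP-D3(BJ)/def2-SVP in the gas phase, in enthalpy, above the reactant at its lowest located minimum. Free energy arrives as a 20.6 kcal/mol barrier at ωB97M-V/def2-TZVP//B3LYP-D3(BJ)/def2-SVP in the gas phase, in free energy (harmonic, 1 atm), above the reactant at its lowest located minimum. The treatment of the low modes is a further choice, and with it the step shows a 20.3 kcal/mol barrier at ωB97M-V/def2-TZVP//B3LYP-D3(BJ)/def2-SVP in the gas phase, in free energy (low modes after Grimme, 1 atm), above the reactant at its lowest located minimum.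

One choice remains. The standard state of a dissolved species is the reference concentration at which its free energy is quoted. Changing that reference leaves us with a 20.6 kcal/mol barrier at ωB97M-V/def2-TZVP//B3LYP-D3(BJ)/def2-SVP in the gas phase, in free energy (harmonic, 1 M), above the reactant at its lowest located minimum. With both choices made, the computed value is a 20.3 kcal/mol barrier at ωB97M-V/def2-TZVP//B3LYP-D3(BJ)/def2-SVP in the gas phase, in free energy (low modes after Grimme, 1 M), above the reactant at its lowest located minimum.

What does the same saddle point give when the geometries stay and the level of theory changes? Level after level on the same structures (the saddle point and the minima on both sides, from B3LYP-D3(BJ)/def2-SVP), the barrier in electronic energy above the reactant at its lowest located minimum in the gas phase reads 15.1 kcal/mol at B3LYP-D3(BJ)/def2-SVP, 13.5 kcal/mol at PBE0-D3(BJ)/def2-SVP, 19.2 kcal/mol at ωB97X-D/6-311+G(d,p) and 19.6 kcal/mol at ωB97M-V/def2-TZVP. Set against the level that built the geometries, from B3LYP-D3(BJ)/def2-SVP to PBE0-D3(BJ)/def2-SVP//B3LYP-D3(BJ)/def2-SVP the barrier, counted from the reactant at its lowest located minimum, falls by 1.6 kcal/mol; both barriers are in electronic energy in the gas phase. For the remaining comparison, from B3LYP-D3(BJ)/def2-SVP to ωB97X-D/6-311+G(d,p)//B3LYP-D3(BJ)/def2-SVP the barrier, counted from the reactant at its lowest located minimum, rises by 4.1 kcal/mol; both barriers are in electronic energy in the gas phase.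

Where does the step lead? The path ends with a -29.2 kcal/mol reaction energy at B3LYP-D3(BJ)/def2-SVP in the gas phase, in electronic energy, between the minima at the two ends of the path. It also shows a -28.7 kcal/mol reaction energy at ωB97M-V/def2-TZVP//B3LYP-D3(BJ)/def2-SVP in the gas phase, in electronic energy, between the minima at the two ends of the path.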